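How do I read this reaction from its structures, and how high is its barrier?

Begin with what stands on the atoms that react, in the reaction as drawn: `C[C:2](C)=[C:8]=O.C1[CH:4]=[CH:3]1>>C[C:2]1(C)[C:8](=O)[C@@H:4]2C[C@H:3]12`. On the left is a ketene, a row of C2, C8 and an oxygen atom joined by two double bonds. C2 bears two methyl groups and C8 bears the oxygen, and neither carbon carries a hydrogen. The second molecule is cyclopropene, a three-membered ring of carbon atoms. Its double bond joins C3 and C4. Each of these two carbons bears one hydrogen, and both are bonded to the ring's methylene carbon, which carries two hydrogens.

As drawn, from left to right, this step is a [2+2] cycloaddition of a ketene with an alkene to a cyclobutanone.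

Take the changes bond by bond, reading across the arrow. C2-C3 forms: it joins the carbon with the two methyl groups to one carbon of the alkene. C8-C4 forms: it joins the carbon that bears the oxygen to the other carbon of the alkene. The ketene's C2-C8 drops to a single bond. The alkene's C4-C3 also drops to a single bond, and it stays in the molecule as a link between its two carbons. The carbon-oxygen double bond is drawn on both sides of the arrow, and so are the two methyl groups and the methylene carbon.

What is new in the product is a four-membered ring of carbon atoms with a ketone group in it, fused to the three-membered ring through a shared bond. C2 now bears its two methyl groups and two ring carbons, C8 is the ketone carbon between C2 and C4, and C3 and C4 each bear one hydrogen and three carbon neighbours.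

B3LYP-D3(BJ)/def2-SVP for energies, geometries and harmonic frequencies alike, ideal gases at 298.15 K and 1 atm each; in this class two molecules meet at the saddle point, and barriers count from the separated molecules. Added here are the changes in zero-point energy and thermal enthalpy and the entropy term, which is minus the temperature times the change in entropy. 14.0 kcal/mol in electronic energy, 26.3 kcal/mol in free energy: a correction of +12.3 kcal/mol. Two molecules become one unit at the saddle point, so free motion turns into vibration: the entropy term alone comes to +12.2 kcal/mol. In the 86 reactions counted for this class the median correction is +14.1 kcal/mol, four in five from +12.9 kcal/mol to +14.9 kcal/mol; here it lies under that range. Among these reactions a correction of +14.1 kcal/mol brought the electronic barrier to the one in free energy, within a margin of 1.2 kcal/mol, in at least four cases in five. 14.0 kcal/mol plus 14.1 kcal/mol makes 28.1 kcal/mol; computed: 26.3 kcal/mol; the gap, 1.8 kcal/mol, lies outside the margin.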